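`C[C:4]#[N+:9][N-:8][C:7](c1ccco1)=[C:6](C)[CH3:5]`

The nitrile carbon C4 carries a methyl group and is triply bonded to N9, which bears the formal positive charge; N8, next to it, bears the formal negative charge. N8 is bonded to C7, a vinyl carbon that also carries a furyl group through the furan carbon next to the ring oxygen. C7 is double-bonded to C6, and C6 carries two methyl groups, one of which is C5, the carbon bearing H5. The reaction as drawn is `C[C:4]#[N+:9][N-:8][C:7](c1ccco1)=[C:6](C)[CH3:5]>>C/[CH:4]=[N:9]/[N:8]=[C:7](/c1ccco1)[C:6](C)=[CH2:5]`. As drawn, from left to right, this step is a [1,6] shift of hydrogen from a methyl group, cis to the dipole on the far carbon of the vinyl group, to the nitrile carbon of an N-vinyl nitrile imine, giving an azine. This shift is one of two rival steps of this nitrile imine, and this calculation does not show it to beat the other, ring closure to a 4H-pyrazole. H5 passes between two carbons, C5 and C4, linked through the chain C5, C6, C7, N8, N9, C4. The H5-C5 bond breaks and the H5-C4 bond forms. C5-C6 rises to a double bond, C6-C7 drops to a single bond, and C7-N8 rises to a double bond. N9-C4, triple in the reactant as drawn, is double in the product. The product carries no formal charges: C4 now bears the former H5 beside its methyl group, and C5 is a methylene end on C6. Barriers from the reactant at its lowest located minimum, in electronic energy, in the gas phase, on geometries optimised at B3LYP-D3(BJ)/def2-SVP. Between M06-2X/def2-TZVP and ωB97M-V/def2-TZVP this step's barrier moves by -1.3 kcal/mol: from 24.5 kcal/mol to 23.2 kcal/mol. In its class 99 steps are computed alike, median move -1.9 kcal/mol; the middle eight tenths reach from -3.8 kcal/mol to -1.4 kcal/mol: this step lies over the upper end of that span. For a next step computed alike expect the barrier at ωB97M-V/def2-TZVP within 1.9 kcal/mol of its barrier at M06-2X/def2-TZVP plus the class's median: of the steps counted, eight of ten or more bear that out. With no median added, this step's two barriers, 24.5 kcal/mol and 23.2 kcal/mol, are 1.3 kcal/mol apart; the class's median added gives a sum of 22.6 kcal/mol, 0.6 kcal/mol away: within the allowance; that allowance is the span's longer side from the median: a step can lie beyond the end nearer the median and within the allowance. This step is one of the 99 steps counted.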